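The groups at the reacting atoms can be read straight off the drawing: `[CH:2]#[N+:4][CH2-:1].CS(=O)(=O)/[CH:9]=[CH:7]/C>>CS(=O)(=O)[C@@H:9]1[CH:2]=[N:4][CH2:1][C@H:7]1C`. As drawn, from left to right, this step is a 1,3-dipolar cycloaddition of a nitrile ylide to an alkene.

The ylide `[CH:2]#[N+:4][CH2-:1]` is a chain of three atoms. C2 carries one hydrogen and is triply bonded to N4. N4 bears the formal positive charge and has no substituent beyond its two neighbours in the chain. C1 is a methylene end, singly bonded to N4, and bears the formal negative charge. Neither carbon end of the ylide carries any group other than hydrogen.

The alkene `CS(=O)(=O)/[CH:9]=[CH:7]/C` is substituted at both of its reacting atoms. C9 carries one hydrogen and a methylsulfonyl group, attached through sulfur; that sulfur also holds two doubly bonded oxygen atoms and a methyl group. C7 carries one hydrogen and a methyl group. As drawn, the methylsulfonyl group and the methyl group stand trans across the double bond between C9 and C7.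

Now the product, `CS(=O)(=O)[C@@H:9]1[CH:2]=[N:4][CH2:1][C@H:7]1C`, read against these two molecules. C2-C9 forms, joining the hydrogen-bearing end of the ylide to the carbon that carries the methylsulfonyl group. C1-C7 forms, joining the methylene end of the ylide to the carbon that carries the methyl group. Two bonds form and none breaks. C9-C7 drops to a single bond. The carbon-nitrogen triple bond of the ylide appears in the product as a carbon-nitrogen double bond, and the product as drawn holds no formal charge.

The product is a five-membered ring of four carbon atoms and one nitrogen atom. Going round it, the sequence is C9, C2, N4, C1, C7, and back to C9. The methylsulfonyl group stays on C9, next to C2, which keeps its one hydrogen and is the carbon of the ring's double bond. The methyl group stays on C7, next to C1, which remains a methylene group. N4 carries no substituent. C9 and C7 each keep one hydrogen and are drawn as stereocentres.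

A bond's progress is the share made of its change in Wiberg bond order from end to end of the path; the energies, electronic, in the gas phase, at B3LYP-D3(BJ)/def2-SVP, count from the complex of the two partners. 6.6 kcal/mol up to the saddle point, -62.3 kcal/mol from end to end of the path. At the saddle point C2-C9 measures 2.44 Å (bond order 0.21) and C1-C7 measures 2.45 Å (bond order 0.25). On the mean the two forming bonds have come 23% of their way at the saddle point; the 166 steps of its class computed alike show a median of 23%, eight of ten between 17% and 27%: this step lies inside that span. Cut in two at their median reaction energy, -61.9 kcal/mol, these steps part so: the more downhill half has its saddle points at a median of 22%, the other half at 24%: in this class the bonds have come less far at the saddle points of the more downhill steps; this step is of the more downhill half. From class to class: of the 87 classes computed alike, the third whose median reaction energies are the most downhill (-107.9 kcal/mol to -31.5 kcal/mol) has its classes' saddle points at a median of 27%, the middle third 39%, the third at the uphill end (-9.5 kcal/mol to +39.7 kcal/mol) 51%; this step's class, at -61.9 kcal/mol, is of the first third; for related steps textbooks know this direction, the more downhill the earlier the saddle point, as the Hammond postulate. In this step's class the bonds have come within 6 points of the class's median in eight of ten or more of the steps: so much to allow for on a next step of the class; less far the more downhill that next step is. For steps of this kind the more reliable ωB97M-V/def2-TZVP puts the reaction energy about 8 kcal/mol lower than B3LYP-D3(BJ)/def2-SVP does, which would make it about -70 kcal/mol for this step. At ωB97M-V/def2-TZVP the median reaction energy for this step's class would be about -70 kcal/mol in place of -61.9 kcal/mol.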